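The ring of atoms in which the bonds change at the saddle point of `O=[CH:8][NH:3]C[CH:4]=[N+:1]=[N-:7]>>O=[CH:8][CH:4]1C[NH:3][N:7]=[N:1]1` has five members: N3, N7, N1, C4 and C8. Reading the two sides of the arrow gives the inventory. On the left, a formyl group stands on N3, a methylene carbon links N3 to C4, and C4 carries the diazo unit, with N1 attached to C4 and N7 at its end. On the right, N3-N7 is a new bond, C4-C8 is a new bond, N3-C8 is lost, and C4-N1 drops to a single bond. The product holds a five-membered ring of C4, the methylene carbon, N3, N7 and N1. The formyl group thus passes from N3 to C4 in the same step that closes this ring.

The saddle point and the minima on both sides were optimised at B3LYP-D3(BJ)/def2-SVP; every other level here is a single point on those geometries. How high is the barrier of this step, and how far does the number differ from one level to another? What does the dispersion term contribute? Energies are given in electronic energy at B3LYP-D3(BJ)/def2-SVP in the gas phase, unless something else is named, and a barrier is counted from the minimum at the reactant end of the path.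

For the dispersion term, at B3LYP-D3(BJ)/def2-SVP, in electronic energy, the D3(BJ) dispersion term lowers the barrier, counted from the minimum at the reactant end of the path, by 2.5 kcal/mol. Two further levels change both the functional and the basis set. For the first of these, set against B3LYP-D3(BJ)/def2-SVP, M06-2X/def2-TZVP//B3LYP-D3(BJ)/def2-SVP lowers the barrier, counted from the minimum at the reactant end of the path, by 1.7 kcal/mol, both in electronic energy in the gas phase. For the second, set against B3LYP-D3(BJ)/def2-SVP, ωB97M-V/def2-TZVP//B3LYP-D3(BJ)/def2-SVP lowers the barrier, counted from the minimum at the reactant end of the path, by 5.0 kcal/mol, both in electronic energy in the gas phase.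

The step itself faces a barrier of 57.6 kcal/mol in electronic energy above the minimum at the reactant end of the path at B3LYP-D3(BJ)/def2-SVP in the gas phase. With the dispersion term left out, the calculation arrives at a barrier of 60.0 kcal/mol in electronic energy above the minimum at the reactant end of the path at B3LYP/def2-SVP//B3LYP-D3(BJ)/def2-SVP in the gas phase. The next single point returns a barrier of 55.9 kcal/mol in electronic energy above the minimum at the reactant end of the path at M06-2X/def2-TZVP//B3LYP-D3(BJ)/def2-SVP in the gas phase. For the remaining single point the figure is a barrier of 52.6 kcal/mol in electronic energy above the minimum at the reactant end of the path at ωB97M-V/def2-TZVP//B3LYP-D3(BJ)/def2-SVP in the gas phase.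

What of the two ends of the path? The step carries a 12.2 kcal/mol reaction energy in electronic energy between the minima at the two ends of the path at B3LYP-D3(BJ)/def2-SVP in the gas phase and, with the dispersion term left out, a 13.7 kcal/mol reaction energy in electronic energy between the minima at the two ends of the path at B3LYP/def2-SVP//B3LYP-D3(BJ)/def2-SVP in the gas phase. The two remaining single points give a 10.0 kcal/mol reaction energy in electronic energy between the minima at the two ends of the path at M06-2X/def2-TZVP//B3LYP-D3(BJ)/def2-SVP in the gas phase and a 6.3 kcal/mol reaction energy in electronic energy between the minima at the two ends of the path at ωB97M-V/def2-TZVP//B3LYP-D3(BJ)/def2-SVP in the gas phase.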